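The forecaster reasoned from `O1C(C)(CCc2c1c(c(O)c([CH:5]=[O:8])c2O)C=O)C.C1C[C@H]([N:4]([C:9]2CCCC[CH:7]=2)C1)C([OH:10])=O>>Oc1c2c(OC(CC2)(C)C)c(c(O)c1[C@@H:5]([C@@H:7]1/[C:9](CCCC1)=[N+:4]1/CCC[C@H]1C([O-:10])=O)[OH:8])C=O` that C7 would attack C5 while H10 would shift from O10 to O8. The step is an addition of a proline enamine to an aldehyde.

The substrate has two formyl groups on its benzene ring, and the one that reacts holds C5 and O8. A ring hydroxyl group stands on each side of that formyl group. In the cyclohexanone proline enamine, N4 sits on C9, C9 is double bonded to C7, and the carboxylic acid on the proline ring holds H10 on O10. The bonds C5-C7 and O8-H10 form, and H10-O10 breaks. In the product as drawn, C9-C7 turns into a single bond, C5-O8 turns into a single bond and N4-C9 rises to a double bond. N4 carries a positive charge there and O10 a negative one.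

The forecaster thought the aldehyde a weak partner for the enamine. It reasoned that the two flanking hydroxyl groups would make this formyl group act like a vinylogous acid. The forecaster expected addition to give up conjugation with the ring. Bringing two separate molecules together should cost free energy as well. An electronic barrier should stand on top of that cost, and the deactivated carbonyl should add a little to it. The forecaster expected a fairly late saddle point for C5-C7 formation because the aldehyde was deactivated. It thought proton transfer would be coupled to that bond formation but incomplete. The forecaster pictured charge building on O8 and drawing the acid proton across a short contact between the two oxygens. H10-O10 should therefore be stretched beyond a normal hydroxyl length.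

Now for the calculation. The structures and energies were taken from OrbMol v2, a neural network potential. Barriers start from the isolated molecules, in gas-phase free energy (1 atm, 298 K, low modes treated after Grimme), save where noted. The computation returns a barrier that comes to 20.2 kcal/mol. The blind guess of 21.0 kcal/mol for the barrier turned out 0.8 kcal/mol too high. This step carries an 8.0 kcal/mol reaction energy between the separated, relaxed molecules of the two sides. A single initial conformer lies behind the barrier.

Turning to the new carbon-carbon bond, the transition state shows C5-C7 at 1.99 Å at the saddle. The forecast of 1.95 Å for C5-C7 lay 0.04 Å too short. The product has C5-C7 of length 1.56 Å in the path's last minimum.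

Bond orders are Wiberg's, taken from GFN2-xTB. Around the carbon framework the saddle point has C5-C7 with a bond order of 0.44 at the saddle point, C9-C7 with a bond order of 1.29 and N4-C9 with a bond order of 1.41. The carbonyl of the aldehyde shows C5-O8 with a bond order of 1.30. Around H10 the same structure has O8-H10 with a bond order of 0.17 and H10-O10 with a bond order of 0.66.

The proton's new partner comes next, with O8-H10 at 1.46 Å at the transition state, and the product has O8-H10 of length 1.01 Å in the path's last minimum. The acid group of the reactant has H10-O10 measuring 0.98 Å at the reactant end of the path. At the transition state this bond shows H10-O10 of length 1.04 Å at the saddle. The forecast of 1.15 Å for H10-O10 proved 0.11 Å too long. The potential imitates ωB97M-V in def2-TZVPD. A shift fitted to DFT on steps of this kind lowered the energy of the saddle point by three tenths of a kcal/mol.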